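On the alkene side of `[CH:5]#[N+:9][CH2-:7].CC(=O)OC[C:6]1=[CH:4]CCC1>>CC(=O)OC[C@@:6]12CCC[C@@H:4]1[CH:5]=[N:9][CH2:7]2`, C6 carries an acetoxymethyl group and a ring methylene, and C4 carries one hydrogen and a ring methylene, with both atoms standing in a five-membered ring. As drawn, from left to right, this step is a 1,3-dipolar cycloaddition of a nitrile ylide to an alkene.

What does the other partner, `[CH:5]#[N+:9][CH2-:7]`, bring? It is a chain of three atoms. C5 carries one hydrogen and is triply bonded to N9, N9 bears the formal positive charge, and C7 is a methylene end with the formal negative charge.

Which bonds change? Two bonds form: C5-C4 joins the hydrogen-bearing end of the ylide to the ring carbon that has a hydrogen, and C7-C6 joins the methylene end to the ring carbon with the acetoxymethyl group. C4-C6 drops to a single bond.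

What is new in the product `CC(=O)OC[C@@:6]12CCC[C@@H:4]1[CH:5]=[N:9][CH2:7]2`? It has a second five-membered ring, made of C4, C5, N9, C7 and C6 and fused to the ring of the alkene along C4-C6, with a double bond between C5 and N9. C6 now has four carbon neighbours, and C4 bears C5 beside its hydrogen.

The geometries come from B3LYP-D3(BJ)/def2-SVP; the barriers, electronic energies in the gas phase, count from the separated molecules. The barrier of this step: 12.1 kcal/mol at B3LYP/def2-SVP; 4.0 kcal/mol at B3LYP-D3(BJ)/def2-SVP; the move, -8.1 kcal/mol. The class's own record, 250 steps computed alike: a median move of -7.2 kcal/mol, eight of ten from -8.7 kcal/mol to -6.1 kcal/mol: this step lies inside that span. The class's median added to the barrier at B3LYP/def2-SVP estimates the barrier at B3LYP-D3(BJ)/def2-SVP for a next step computed alike, 1.5 kcal/mol being the allowance: eight of ten or more of the steps counted came within the allowance. With nothing added this step's barriers at B3LYP/def2-SVP and at B3LYP-D3(BJ)/def2-SVP lie 8.1 kcal/mol apart; the sum with the median is 4.9 kcal/mol, 0.9 kcal/mol the distance left: within the allowance. This step is itself among the 250 steps counted.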